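`[CH:1]#[N+:7][CH2-:4].CC[C:9]#[CH:6]>>CC[C:9]1=[CH:6][CH:1]=[N:7][CH2:4]1`

`[CH:1]#[N+:7][CH2-:4].COC[C:9]#[CH:6]>>COC[C:9]1=[CH:6][CH:1]=[N:7][CH2:4]1`

As drawn, from left to right, either reaction is a 1,3-dipolar cycloaddition of a nitrile ylide to an alkyne.

The ethyl member and the methoxymethyl member start from the same nitrile ylide, a three-atom chain with C1 at one end, N7 in the middle and the methylene carbon C4 at the other end. As drawn, N7 carries the positive charge and C4 the negative one. The partner in both is a terminal alkyne, with a hydrogen on C6 and the side chain on C9. In both, two bonds form, C1-C6 and C4-C9, and none breaks. C6-C9 goes from a triple bond to a double bond, and the ylide's carbon-nitrogen triple bond ends up double as well. The one group that changes sits directly on C9, an atom that takes a new bond: the ethyl member has an ethyl group there, the methoxymethyl member a methoxymethyl group, whose oxygen stands one carbon away from C9. Each product is a neutral five-membered ring of C1, C6, C9, C4 and N7, with that group still on C9.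

Gaps of 1.0 kcal/mol or less are left uncalled; the kind of energy and the level stay the same throughout: electronic energy, at B3LYP-D3(BJ)/def2-SVP; the geometries come from the gas phase for both media; either member's barrier starts from the separated molecules.

The ethyl member comes to a barrier of 8.0 kcal/mol in the gas phase, the methoxymethyl member to one of 5.4 kcal/mol; the methoxymethyl member's is the lower by 2.6 kcal/mol.

The barriers in a conductor-like polarizable continuum model of toluene are 9.3 kcal/mol for the ethyl member and 6.3 kcal/mol for the methoxymethyl member; the methoxymethyl member's is the lower by 3.0 kcal/mol.

The barriers move by +1.3 kcal/mol for the ethyl member and by +0.9 kcal/mol for the methoxymethyl member between the gas phase and the conductor-like model of toluene; with its sign, as the methoxymethyl member's barrier less the ethyl member's, the gap reads -2.6 kcal/mol and then -3.0 kcal/mol: a move of 0.4 kcal/mol.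

Over 242 counted pairs, made of 245 reactions of this class, a single barrier moves by a median of 1.0 kcal/mol, the gap of a pair by a median of 0.2 kcal/mol, signs left aside; eight of ten gaps stay within 0.5 kcal/mol; of the 167 pairs with a called gap in the gas phase the order is the same in the conductor-like model of toluene for 159, the other way round for none and too close to call for 8; this pair is among those counted.

Should a further pair of this class come up, the gap in the gas phase carries over to the conductor-like model of toluene as it is, within 0.5 kcal/mol in eight cases of ten; the barriers themselves move at least twice as far: 1.0 kcal/mol in the median against 0.2 kcal/mol; the 0.5 kcal/mol comes from the spread of the gaps' moves and says nothing of the error of the continuum model.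

With 0.4 kcal/mol, the move of this pair's gap lies within the allowance of 0.5 kcal/mol; and the order stands: the lower barrier is the methoxymethyl member's in the gas phase and in the conductor-like model of toluene.

How often such an estimate holds was counted on some computed cases of the class; for further cases it may hold less often.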